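How much of the new carbon-carbon bond exists at the top of the climb, and how high is that top?

The step as drawn is `C[Si](C)(C)O[C-:2]([CH:4]=[CH2:7])[N+:5]#[C:1]C>>C[Si](C)(C)O[C:2]1=[CH:4][CH2:7][C:1](C)=[N:5]1`. As drawn, from left to right, this step is a 1,5-electrocyclisation of a C-vinyl nitrile ylide.

Start with the atoms. C2 carries the formal negative charge, the trimethylsilyloxy group and the vinyl group, whose two carbons are C4 and C7. C2 is bonded to N5, which carries the formal positive charge and a triple bond to C1, and C1 bears a methyl group. The methylene end of the vinyl group, C7, has to reach C1. C1-C7 forms, and it is the one new bond; nothing breaks. In the drawing, C2-C4 rises to a double bond and C4-C7 drops to a single bond. The triple bond to nitrogen is drawn double on the product side. The product holds a five-membered ring.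

What do the structures leave open? Does the ring close in one passage, or does something sit on the way? How long is C1-C7 at the saddle point? How far have the other bonds moved, and does charge shift at the two ends of the new bond?

Take the passage itself: the path has a single stage. The optimised saddle point has C1-C7 at 2.49 Å at the transition state, and the ring has C1-C7 at 1.51 Å at the product end of the path.

Bond orders are Wiberg bond orders in the IAO basis and charges are IAO charges, at B3LYP-D3(BJ)/def2-SVP. How much bond does that distance amount to? The calculation finds a C1-C7 bond order of 0.29 at the transition state, and C1-C7 stands at 23% of its change in bond order. The transition state is early.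

The vinyl bonds and C2-N5 need checking too. The saddle point holds a C2-C4 bond order of 1.26 at the transition state, a C4-C7 bond order of 1.61 and a C2-N5 bond order of 1.37.

Now the ends of the new bond: does charge shift there? C1 bears -0.07 e on C1 at the reactant end of the path, then 0.00 e on C1 at the transition state. C7 bears -0.29 e on C7 at the reactant end of the path, then -0.29 e on C7 at the transition state.

What remains is the cost. The level is ωB97M-V/def2-TZVP//B3LYP-D3(BJ)/def2-SVP in the gas phase and the energies are given in free energy (harmonic, 1 atm), unless something else is named; a barrier is counted from the reactant at its lowest located minimum. How high is the saddle point? With the saddle point and the minima on both sides kept as optimised at B3LYP-D3(BJ)/def2-SVP, the barrier in free energy (harmonic, 1 atm) above the reactant at its lowest located minimum in the gas phase comes to 11.3 kcal/mol at B3LYP-D3(BJ)/def2-SVP, 11.3 kcal/mol at M06-2X/6-31G(d), 10.5 kcal/mol at PBE0-D3(BJ)/def2-SVP, 9.7 kcal/mol at PBE0-D3(BJ)/def2-TZVP and 9.0 kcal/mol at ωB97M-V/def2-TZVP.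

Can the medium move that height? Going from the gas phase to the SMD (solvation model based on density) continuum model of acetonitrile at B3LYP-D3(BJ)/def2-SVP, in electronic energy, moves the barrier, counted from the reactant at its lowest located minimum, by 0.5 kcal/mol, which counts as about the same. Going from the gas phase to the SMD (solvation model based on density) continuum model of toluene at B3LYP-D3(BJ)/def2-SVP, in electronic energy, moves the barrier, counted from the reactant at its lowest located minimum, by 0.2 kcal/mol, which counts as about the same.

Where does the step end? It closes with a reaction energy of -51.3 kcal/mol in free energy (harmonic, 1 atm) between the separate, relaxed molecules of the two sides at ωB97M-V/def2-TZVP//B3LYP-D3(BJ)/def2-SVP in the gas phase.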